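Reading `COC(=O)c1ccc([C:9](=[O:7])[SiH3:5])cc1>>COC(=O)c1ccc([C:9][O:7][SiH3:5])cc1`, the bond to be made is Si5-O7 and the bond to be broken is Si5-C9. The step drawn here, read from left to right, is a 1,2-shift of silicon from carbon to oxygen in an acylsilane.

The starting molecule, `COC(=O)c1ccc([C:9](=[O:7])[SiH3:5])cc1`, is a benzene ring with two groups on opposite ring positions. One is a methyl ester, which carries no labels and is drawn unchanged on both sides of the arrow. The other is the acylsilane group, and all three reacting atoms sit in it. C9 is the carbonyl carbon. As drawn it has three neighbours: a ring carbon, O7 through a double bond, and Si5 through a single bond. O7 has C9 as its one neighbour and carries no other group. Si5 carries three hydrogens, and C9 is the one atom other than hydrogen attached to it. The drawing shows no formal charge on either side of the arrow. The ring carbon stays attached to C9, and the three hydrogens stay on Si5. C9 and O7 remain joined to each other on both sides, so the silyl group passes between two atoms that are directly bonded.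

In the product, `COC(=O)c1ccc([C:9][O:7][SiH3:5])cc1`, Si5-O7 is the new bond, and C9-O7 drops to a single bond. O7 now bears both C9 and Si5. C9 now bears two bonds, one to the ring carbon and one to O7, and it is drawn as a neutral carbene carbon with no hydrogen on it.

Electronic energies in the gas phase, barriers from the reactant at its lowest located minimum; both levels on geometries from B3LYP-D3(BJ)/def2-SVP. From B3LYP-D3(BJ)/def2-SVP to B3LYP-D3(BJ)/def2-TZVP this step's barrier goes from 35.6 kcal/mol to 32.0 kcal/mol: by -3.6 kcal/mol. The class's own record, 81 steps computed alike: a median move of -3.6 kcal/mol, eight of ten from -4.1 kcal/mol to -3.2 kcal/mol: this step lies inside that span. For a next step of this class computed alike: add the class's median to the barrier at B3LYP-D3(BJ)/def2-SVP and allow for 0.5 kcal/mol: in eight of ten or more of these steps the sum lay that near the barrier at B3LYP-D3(BJ)/def2-TZVP. For this step too the sum came within the allowance: 32.0 kcal/mol, 0.0 kcal/mol from its barrier at B3LYP-D3(BJ)/def2-TZVP; with nothing added the two barriers lie 3.6 kcal/mol apart; this step is one of the 81 steps counted.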